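The bonds to be made and broken can be read from the drawing `COc1ccc(Cc2[c:3]([O-:9])[nH]nc2C(F)(F)F)cc1.C[CH2:4][Br:6]>>O(c1ccc(cc1)Cc1c(n[nH][c:3]1[O:9][CH2:4]C)C(F)(F)F)C.[Br-:6]`: O9-C4 forms and C4-Br6 breaks. In the substrate, O9 bears the negative charge and is bonded to the ring atom C3. In the bromoethane, C4 is the methylene carbon and carries Br6. The ring of the substrate has five atoms, two of them nitrogen, and it bears a trifluoromethyl group. In the products, O9 is bonded to both C3 and C4, and Br6 is a bromide ion with the negative charge. The change drawn is a substitution of halide by an aryloxide.

How high is the saddle point between these two sides? Does its height stay one number when the kind of energy changes, or when the zero of the count changes?

What follows uses the setting: gas-phase electronic energy, with barriers measured from the separate molecules, save where noted. Structures and energies are those of OrbMol v2, a neural network potential. In the calculation this step has a barrier of 5.6 kcal/mol in electronic energy above the isolated molecules. The barrier belongs to a single initial conformer.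

The next kind of energy on hand is free energy, with a particular treatment of soft vibrations. The treatment of low modes after Grimme gives each vibration an entropy between that of a harmonic oscillator and that of a free rotor, closer to the rotor the softer the vibration, while zero-point energy and enthalpy stay harmonic. The barrier measured from the separated molecules grows by 13.1 kcal/mol when free energy (298 K and 1 atm, low modes after Grimme) takes the place of electronic energy. In this kind of energy the computed step has a barrier of 18.7 kcal/mol in free energy above the separate molecules.

What, then, of the zero itself? Two partners offer two places to count from. With the other zero, the computed step has a barrier of 16.0 kcal/mol in electronic energy above the complex of both partners. From the complex of the two partners the electronic barrier is 10.4 kcal/mol higher than from the isolated molecules. The same change of zero, in free energy, gives a barrier of 17.4 kcal/mol in free energy above the two partners' complex. The potential stands in for ωB97M-V/def2-TZVPD.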